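A: Bonds to make and break: in `CC(C)O[C:3]([N-:1][N+:2]#[C:5]C)=[O:9]>>CC(C)O[c:3]1[n:1][n:2][c:5](C)[o:9]1` C5-O9 forms and none breaks outright.

B: So the drawn product carries a five-membered ring. What else has to change?

A: N1-C3 gains double-bond character and C3-O9 drops to a single bond. C5-N2 is drawn triple on the left and stands in the ring on the right. On the left N1 carries the negative formal charge and N2 the positive one; on the right both charges are gone.

B: What do we call this step?

A: As drawn, from left to right, this step is a ring closure of an N-acyl nitrile imine to a 1,3,4-oxadiazole. The ring closes through the carbonyl oxygen of the alkoxycarbonyl group on nitrogen, not through that group's alkoxy oxygen.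

B: Then here are the open questions. How high is the saddle point above the reactant? How far does that number move with the kind of energy, and how far with the method? Where does the step end?

A: Start with the convention. What follows is electronic energy at ωB97M-V/def2-TZVP on geometries from B3LYP-D3(BJ)/def2-SVP in the gas phase wherever nothing else is named, with each barrier counted from the reactant at its lowest located minimum. In the calculation, the saddle point stands at a barrier of 9.3 kcal/mol in electronic energy above the reactant at its lowest located minimum at ωB97M-V/def2-TZVP//B3LYP-D3(BJ)/def2-SVP in the gas phase.

B: Now bring in the zero-point term.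

A: That gives a barrier of 8.7 kcal/mol in electronic energy with zero-point energy above the reactant at its lowest located minimum at ωB97M-V/def2-TZVP//B3LYP-D3(BJ)/def2-SVP in the gas phase.

B: Enthalpy next?

A: The climb comes out as a barrier of 8.1 kcal/mol in enthalpy above the reactant at its lowest located minimum at ωB97M-V/def2-TZVP//B3LYP-D3(BJ)/def2-SVP in the gas phase.

B: And the harmonic free energy?

A: Here the calculation has a barrier of 10.2 kcal/mol in free energy (harmonic, 1 atm) above the reactant at its lowest located minimum at ωB97M-V/def2-TZVP//B3LYP-D3(BJ)/def2-SVP in the gas phase.

B: With the low modes handled after Grimme?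

A: That treatment has a barrier of 9.6 kcal/mol in free energy (low modes after Grimme, 1 atm) above the reactant at its lowest located minimum at ωB97M-V/def2-TZVP//B3LYP-D3(BJ)/def2-SVP in the gas phase.

B: What is the standard state of a free energy for a dissolved species?

A: It is the reference condition, a fixed concentration of that species, to which its free energy is referred.

B: Change to that reference, then.

A: The harmonic treatment then has a barrier of 10.2 kcal/mol in free energy (harmonic, 1 M) above the reactant at its lowest located minimum at ωB97M-V/def2-TZVP//B3LYP-D3(BJ)/def2-SVP in the gas phase. The Grimme treatment then has a barrier of 9.6 kcal/mol in free energy (low modes after Grimme, 1 M) above the reactant at its lowest located minimum at ωB97M-V/def2-TZVP//B3LYP-D3(BJ)/def2-SVP in the gas phase.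

B: Now hold the geometries and swap the method.

A: Keeping the structures of the saddle point and of the minima on both sides as B3LYP-D3(BJ)/def2-SVP gave them, the barrier in electronic energy above the reactant at its lowest located minimum in the gas phase is 12.0 kcal/mol at B3LYP-D3(BJ)/def2-SVP, 10.6 kcal/mol at B3LYP/6-31G(d), 13.3 kcal/mol at M06-2X/def2-TZVP, 11.0 kcal/mol at PBE0-D3(BJ)/def2-TZVP and 9.3 kcal/mol at ωB97M-V/def2-TZVP.

B: How does each compare with the method that made the geometries?

A: Set against B3LYP-D3(BJ)/def2-SVP, B3LYP/6-31G(d)//B3LYP-D3(BJ)/def2-SVP lowers the barrier, counted from the reactant at its lowest located minimum, by 1.4 kcal/mol, both in electronic energy in the gas phase.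

B: The next one?

A: Set against B3LYP-D3(BJ)/def2-SVP, M06-2X/def2-TZVP//B3LYP-D3(BJ)/def2-SVP raises the barrier, counted from the reactant at its lowest located minimum, by 1.3 kcal/mol, both in electronic energy in the gas phase.

B: And the third?

A: Set against B3LYP-D3(BJ)/def2-SVP, PBE0-D3(BJ)/def2-TZVP//B3LYP-D3(BJ)/def2-SVP moves the barrier, counted from the reactant at its lowest located minimum, by 1.0 kcal/mol, which counts as about the same, both in electronic energy in the gas phase.

B: Where does the step lead?

A: The step shows a reaction energy in electronic energy between the minima at the two ends of the path at B3LYP-D3(BJ)/def2-SVP in the gas phase that comes to -18.4 kcal/mol. It also shows a reaction energy in electronic energy between the minima at the two ends of the path at ωB97M-V/def2-TZVP//B3LYP-D3(BJ)/def2-SVP in the gas phase that comes to -26.7 kcal/mol.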